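`C[SiH:5](C)[CH2:7]/[CH:8]=[CH:9]/c1cccc([N+](=O)[O-])c1`

Two bonds are at stake, Si5-C9 and Si5-C7, in the reaction `C[SiH:5](C)[CH2:7]/[CH:8]=[CH:9]/c1cccc([N+](=O)[O-])c1>>C[SiH:5](C)[C@H:9](c1cccc([N+](=O)[O-])c1)[CH:8]=[CH2:7]`. The starting molecule is a silane with one unsaturated carbon chain on silicon: Si5 bears two methyl groups, one hydrogen and the methylene carbon C7. C7 is joined to C8, and C8 is joined by a double bond to C9, so the chain has three carbons, with the double bond at the end remote from silicon. C8 and C9 each bear one hydrogen, and the two chain substituents stand trans across the double bond as drawn. C9 also bears an aryl ring, a phenyl ring with a nitro group in the meta position relative to C9. In the reaction the silicon moves from one end of the three-carbon chain to the other: Si5-C9 forms and Si5-C7 breaks. C8-C9 drops to a single bond, and C7-C8 rises to a double bond. The product has a terminal vinyl group, made up of C8 and C7, on C9, and C9, now a stereocentre, bears silicon, the aryl ring and one hydrogen.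

This reaction's class has a card (a summary in numbers, counted over reactions of one class), which rests on 33 reactions of our own computing; each is, as drawn, a 1,3-silyl shift of an allylsilane; these reactions all start from an (E)- or (Z)-3-substituted allylsilane with three hydrogens on silicon, an (E)-3-substituted allyldimethylsilane, or an (E)-crotylsilane with two hydrogens and an aryl or tert-butyl group on silicon. The setting: electronic energy, ωB97M-V/def2-TZVP//B3LYP-D3(BJ)/def2-SVP, the gas phase; a barrier is measured from the minimum at the reactant end of the path. The card's median barrier is 47.1 kcal/mol, and eight of ten of its barriers lie between 45.4 kcal/mol and 49.9 kcal/mol. Estimating each member by the median of all the others gives a mean absolute error of 1.8 kcal/mol, and 76% of the members come out within two kcal/mol. Left out in its turn, this reaction is given 47.2 kcal/mol. The calculation on this reaction itself puts the barrier at 46.7 kcal/mol. This barrier lies inside the span in which eight of ten of the card's barriers lie. By 0.5 kcal/mol the estimate is too high: a miss smaller than the card's mean error, 1.8 kcal/mol. At the saddle point, for Si5-C9 eight of ten of the card's reactions have 2.29 Å to 2.40 Å, the card estimates 2.36 Å, and the calculation gives 2.39 Å; for Si5-C7 eight of ten of the card's reactions have 2.33 Å to 2.49 Å, the card estimates 2.37 Å, and the calculation gives 2.50 Å.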